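On seeing `C[N:4]([CH2:9][CH:3]=[CH2:1])[C:7](c1ccc(O)cc1)=[CH2:8]>>C/[N:4]=[C:7](/c1ccc(O)cc1)[CH2:8][CH2:1][CH:3]=[CH2:9]`, the forecaster thought of the six atoms N4, C9, C3, C1, C8 and C7 as one cyclic array. As drawn, from left to right, this step is a Claisen-type [3,3]-sigmatropic rearrangement of an allyl vinyl or allyl aryl ether, sulfide or amine. N4 carries a methyl group, the allyl chain through C9, and C7. C7 carries the para-hydroxyphenyl ring and the methylene end C8, while C1 is the methylene end of the allyl chain. As drawn, C8-C1 forms and N4-C9 breaks. C7-N4 rises to a double bond and C9-C3 rises to a double bond, while C8-C7 drops to a single bond and C3-C1 drops to a single bond.

The forecaster reasoned that this exchange should carry a considerable driving force. It reasoned that a carbon-nitrogen single bond would give way to a carbon-carbon single bond, and that the new carbon-nitrogen double bond would stand in conjugation with the aryl ring. The forecaster concluded that the transition state would be early, with a structure closer to the reactant than to the product, and that both partial bonds would still be long. It reasoned that donation from the lone pair on N4 would weaken N4-C9, so that bond breaking should run slightly ahead of bond forming. N4-C9 should thus be the shorter partial bond at the transition state, and C8-C1 should be the longer one. The forecaster expected the electron-rich aryl group on C7 to assist the bond reorganisation and to lower the barrier. It assumed that a neutral step of this sort would need fairly strong heating, and it judged the barrier on those grounds.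

The calculation finds a saddle point with a single imaginary frequency of 552i cm-1. The six reacting atoms form a ring in the chair shape there. Along the path the bonds change in one stage. The new bond is complete with C8-C1 at 1.55 Å at the product end of the path, and the saddle point has C8-C1 at 2.13 Å at the transition state. The forecast of 2.25 Å for C8-C1 turned out 0.12 Å too long, which counts as a hit. The bond that breaks starts from N4-C9 at 1.47 Å at the reactant end of the path and stands at the saddle point as N4-C9 at 1.94 Å at the transition state. The forecast of 1.95 Å for N4-C9 turned out 0.01 Å too long, which counts as a hit. Across the saddle point, C8-C1 makes up 34% of the stretching of the two forming and breaking bonds in the imaginary mode, while N4-C9 makes up 66% of the stretching of the two forming and breaking bonds in the imaginary mode.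

How far have the bonds come at this point? Here the charges are IAO charges and the bond orders are of Wiberg's kind, in the IAO basis, at B3LYP-D3(BJ)/def2-SVP. The bonds of the ring that form and break show C8-C1 with a bond order of 0.46 at the transition state and N4-C9 with a bond order of 0.50. Two further bonds of the ring show C7-N4 with a bond order of 1.36 and C9-C3 with a bond order of 1.39. The remaining pair shows C8-C7 with a bond order of 1.39 and C3-C1 with a bond order of 1.45. Measured along the way between the two ends, C8-C1 has covered 46% of the way to its product bond order, and N4-C9 has covered 49% of the way to its product bond order. On average the two forming and breaking bonds stand at 47% of their change in bond order, with a synchronicity of 0.98 at the transition state. The blind forecast that the transition state would be early does not hold: this is a central transition state. At the transition state, N4-C9 and C8-C1 are about equally far along.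

The charges on the ring atoms come next. One end of the new bond shows -0.39 e on C8 at the reactant end of the path and -0.29 e on C8 at the transition state. Its other end shows -0.28 e on C1 at the reactant end of the path and -0.24 e on C1 at the transition state. The nitrogen atom of the bond that breaks shows -0.19 e on N4 at the reactant end of the path and -0.27 e on N4 at the transition state. The carbon atom of that bond shows -0.14 e on C9 at the reactant end of the path and -0.19 e on C9 at the transition state.

That leaves the energies of the step. The level is M06-2X/def2-TZVP//B3LYP-D3(BJ)/def2-SVP in the gas phase, the energies are given in electronic energy and a barrier is counted from the reactant at its lowest located minimum, unless something else is named. Between the two ends of the path lies a reaction energy of -5.7 kcal/mol in electronic energy between the reactant and the product, each at its lowest located minimum at M06-2X/def2-TZVP//B3LYP-D3(BJ)/def2-SVP in the gas phase. The climb to the saddle point comes out as a 36.2 kcal/mol barrier in electronic energy above the reactant at its lowest located minimum at M06-2X/def2-TZVP//B3LYP-D3(BJ)/def2-SVP in the gas phase. The blind forecast of 28.0 kcal/mol for the barrier in electronic energy above the reactant at its lowest located minimum at M06-2X/def2-TZVP//B3LYP-D3(BJ)/def2-SVP in the gas phase turned out 8.2 kcal/mol too low.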